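I start with what is drawn. The reactant is `C=[C:7]1C[CH:8]=[C:5](O)[N:4]1N`. It is a ring of five atoms. N4 sits in the ring and carries an amino group. C5 is next to it and carries a hydroxyl group. C5 is double-bonded to C8. C7 is the other ring neighbour of N4 and bears an exocyclic methylene group. One ring methylene links C7 to C8.

The product is `C=[C:7]1C[CH:8]1/[C:5](O)=[N:4]/N`. Now C7, C8 and the linking methylene make a ring of three atoms. The methylene group still hangs on C7. C5 has left the ring and stands as a substituent on C8.

I list the changes. C7-C8 forms. N4-C7 breaks. N4-C5 rises to a double bond. C5-C8 drops to a single bond. C7 moves from nitrogen to carbon. The reacting atoms N4, C5, C8 and C7 make a ring of four atoms at the saddle point.

What would one expect from the structures alone? The forecaster reasoned that such a shift of C7 has no favourable path with both bonds changing evenly. It reasoned that N4 could take the electron pair as its bond to C7 stretches, and, mistakenly, that the negative charge could spread through the enol part toward the oxygen, when conjugation would carry it to C8 instead. The forecaster mistakenly pictured C7, which on losing that pair would be a vinyl cation, as part of an allyl-type cation supported by the exocyclic methylene. So N4-C7 was expected to change before C7-C8, with C8 expected to swing in only afterwards. The path should then run in two stages through one transition state. The forecaster judged the product to be the less stable side, so the transition state should be late. The forecaster thought that separating charge without a surrounding medium is costly, so the barrier should be above that of usual pericyclic reactions.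

Now I walk the path. I fix my conventions: what follows is electronic energy at B3LYP-D3(BJ)/def2-SVP in the gas phase wherever nothing else is named, with each barrier counted from the minimum at the reactant end of the path. On the bonds, by bond order is meant the Wiberg bond order in the IAO basis, by charge the IAO charge.

I look at the start of the stretch and ask where C7 stands between its two partners. In the calculation, at 1% of the stretch of the path in which the bonds change the electronic energy at B3LYP-D3(BJ)/def2-SVP in the gas phase is 19.0 kcal/mol above the minimum at the reactant end of the path, with C7-C8 at 2.31 Å (bond order 0.01), N4-C7 at 1.47 Å (0.98).

Next I go to the middle and watch the same two distances. There, at 51% of that stretch the energy is 66.1 kcal/mol, with C7-C8 at 2.13 Å (bond order 0.17), N4-C7 at 1.96 Å (0.62).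

How high is the top? The path's summit corresponds to a barrier of 76.5 kcal/mol in electronic energy above the minimum at the reactant end of the path at B3LYP-D3(BJ)/def2-SVP in the gas phase. A single point on the same geometry yields a barrier of 77.3 kcal/mol in electronic energy above the minimum at the reactant end of the path at ωB97M-V/def2-TZVP//B3LYP-D3(BJ)/def2-SVP in the gas phase.

For the height, the blind forecast of 45.0 kcal/mol for the barrier in electronic energy above the minimum at the reactant end of the path at B3LYP-D3(BJ)/def2-SVP in the gas phase lies 31.5 kcal/mol under the calculated value.

Where does the summit lie along the bond changes? I find that the transition state comes at 70% of the stretch of the path in which the bonds change. The blind forecast that the transition state would be late does not hold: judged by how far the bond changes have come, the transition state is central.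

Regarding the number of stages, the forecast that the path would run in two stages does not hold: the path has a single stage.

That leaves the sequence of the two bonds. The computed markers: N4-C7 reaches half of its change at 56% of the stretch of the path in which the bonds change, and C7-C8 reaches half of its change at 70% of that stretch. As to the sequence, the blind forecast that N4-C7 would change before C7-C8 along the path has the numbers leaning in its favour: they put N4-C7 ahead, though not by enough on every measure for a firm call.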